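How high is the barrier of this step, and which of its many numbers should I call the barrier?

Start with the drawing: `C/[CH:4]=[CH:8]/[CH:1]=[CH:7]/C.Fc1cccc([CH:2]=[O:5])c1>>C[C@H:4]1[CH:8]=[CH:1][C@@H:7](C)[O:5][C@H:2]1c1cccc(F)c1`. C4 and C7, the two ends of the diene, each carry a methyl group, and the aldehyde carbon C2 carries the fluorinated ring. As drawn, from left to right, this step is a hetero-Diels-Alder reaction of a diene with a heterodienophile. C4-C2 forms and C7-O5 forms. C8-C1 rises to a double bond. C4-C8 drops to a single bond, C1-C7 drops to a single bond and C2-O5 drops to a single bond. The reacting atoms form a ring of six atoms in an endo transition state.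

The forecaster reasoned that a carbonyl group should be a poor dienophile. The forecaster expected the carbonyl pi bond to cost more to break than an alkene pi bond. The forecaster argued that the aryl conjugation would be lost at C2 and would raise the barrier. The forecaster reasoned that these two losses would also eat into the gain from the new bonds.

Now we need a convention: the level is ωB97M-V/def2-TZVP//B3LYP-D3(BJ)/def2-SVP in the gas phase, the energies are given in electronic energy and a barrier is counted from the separated molecules, unless something else is named. The saddle point then carries a barrier of 21.8 kcal/mol at ωB97M-V/def2-TZVP//B3LYP-D3(BJ)/def2-SVP in the gas phase, in electronic energy, above the separated molecules. The blind forecast of 27.0 kcal/mol for the barrier in electronic energy above the separated molecules at ωB97M-V/def2-TZVP//B3LYP-D3(BJ)/def2-SVP in the gas phase turned out 5.2 kcal/mol too high.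

Keep the saddle point and change the kind of energy, one patient stop at a time. The first stop is a barrier of 23.8 kcal/mol at ωB97M-V/def2-TZVP//B3LYP-D3(BJ)/def2-SVP in the gas phase, in electronic energy with zero-point energy, above the separated molecules. The second is a barrier of 22.8 kcal/mol at ωB97M-V/def2-TZVP//B3LYP-D3(BJ)/def2-SVP in the gas phase, in enthalpy, above the separated molecules. The third is a barrier of 37.2 kcal/mol at ωB97M-V/def2-TZVP//B3LYP-D3(BJ)/def2-SVP in the gas phase, in free energy (harmonic, 1 atm), above the separated molecules.

The treatment of low modes after Grimme gives each vibration an entropy between that of a harmonic oscillator and that of a free rotor, closer to the rotor the softer the vibration, while zero-point energy and enthalpy stay harmonic. That treatment yields a barrier of 38.0 kcal/mol at ωB97M-V/def2-TZVP//B3LYP-D3(BJ)/def2-SVP in the gas phase, in free energy (low modes after Grimme, 1 atm), above the separated molecules. A change of standard state brings a barrier of 35.3 kcal/mol at ωB97M-V/def2-TZVP//B3LYP-D3(BJ)/def2-SVP in the gas phase, in free energy (harmonic, 1 M), above the separated molecules. With both changes in place, the figure is a barrier of 36.1 kcal/mol at ωB97M-V/def2-TZVP//B3LYP-D3(BJ)/def2-SVP in the gas phase, in free energy (low modes after Grimme, 1 M), above the separated molecules.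

Now keep the geometries and change the level instead. Side by side, the barrier in electronic energy above the separated molecules in the gas phase, always with the saddle point and the minima on both sides as optimised at B3LYP-D3(BJ)/def2-SVP, comes to 17.2 kcal/mol at B3LYP-D3(BJ)/def2-SVP, 21.2 kcal/mol at B3LYP-D3(BJ)/def2-TZVP, 21.9 kcal/mol at ωB97X-D/6-311+G(d,p), 23.8 kcal/mol at ωB97X-D/def2-TZVP and 21.8 kcal/mol at ωB97M-V/def2-TZVP. Three comparisons with the level of the geometries can be read from these. First, set against B3LYP-D3(BJ)/def2-SVP, B3LYP-D3(BJ)/def2-TZVP//B3LYP-D3(BJ)/def2-SVP raises the barrier, counted from the separated molecules, by 4.0 kcal/mol; both barriers are in electronic energy in the gas phase. Next, set against B3LYP-D3(BJ)/def2-SVP, ωB97X-D/6-311+G(d,p)//B3LYP-D3(BJ)/def2-SVP raises the barrier, counted from the separated molecules, by 4.7 kcal/mol; both barriers are in electronic energy in the gas phase. Finally, set against B3LYP-D3(BJ)/def2-SVP, ωB97X-D/def2-TZVP//B3LYP-D3(BJ)/def2-SVP raises the barrier, counted from the separated molecules, by 6.6 kcal/mol; both barriers are in electronic energy in the gas phase.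

Last comes where the step leads. The path ends with a -16.6 kcal/mol reaction energy at ωB97M-V/def2-TZVP//B3LYP-D3(BJ)/def2-SVP in the gas phase, in electronic energy, between the minima at the two ends of the path. Beside it stands a -11.5 kcal/mol reaction energy at B3LYP-D3(BJ)/def2-SVP in the gas phase, in electronic energy, between the minima at the two ends of the path. The calculation also has a -25.1 kcal/mol reaction energy at ωB97M-V/def2-TZVP//B3LYP-D3(BJ)/def2-SVP in the gas phase, in electronic energy, between the separate, relaxed molecules of the two sides. The blind forecast of -14.0 kcal/mol for the reaction energy in electronic energy between the separate, relaxed molecules of the two sides at ωB97M-V/def2-TZVP//B3LYP-D3(BJ)/def2-SVP in the gas phase turned out 11.1 kcal/mol too high.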